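Note to self: this one gets read off the drawing, atom by atom.

The step as drawn: `Cl/[CH:6]=[CH:9]/[CH:2]=[CH2:8].COC(=O)[C:5](Br)=[CH2:7]>>COC(=O)[C@:5]1(Br)[C@@H:6](Cl)[CH:9]=[CH:2][CH2:8][CH2:7]1`.

As drawn, from left to right, this step is a Diels-Alder reaction.

On the left stands `[CH2:8]=[CH:2]/[CH:9]=[CH:6]/Cl`, a butadiene with chlorine at one end: the chlorine is on C6, and the C6-C9 double bond is drawn E. The opposite end, C8, is a bare methylene. Its partner, `[CH2:7]=[C:5](Br)C(=O)OC`, is the methyl ester of a brominated acrylic acid: C5 carries both the bromine and the ester group, and C7 is a bare methylene.

The right side holds one molecule, `COC(=O)[C@@:5]1(Br)[CH2:7][CH2:8][CH:2]=[CH:9][C@@H:6]1Cl`, a cyclohexene with a methyl ester group. Two bonds are new there, each joining a carbon of the diene to a carbon of its partner: C8-C7 links the two methylene ends, and C6-C5 links the chlorine-bearing carbon to the bromine-bearing one. C7-C5 drops to a single bond. C9-C6 and C8-C2 each drop to a single bond as well, and C2-C9 rises to a double bond, the one double bond of the new six-membered ring. The two halogens now stand on adjacent ring carbons, C5 and C6, both stereocentres, and the drawing fixes one relative arrangement of the pair.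

Both reaction energies are taken between the separate, relaxed molecules of the two sides, the reactant side's energy being taken off the product side's; the class is one in which two molecules become one; energies, geometries and harmonic frequencies alike come from B3LYP-D3(BJ)/def2-SVP, gas phase; each species counts as an ideal gas at 1 atm, 298.15 K.

In electronic energy the reaction energy is -48.3 kcal/mol, in free energy -28.4 kcal/mol: this step's correction comes to +19.9 kcal/mol.

The entropy term alone comes to +15.9 kcal/mol: the product is one molecule where two moved and turned freely, and that motion is now vibration; zero-point energy and thermal enthalpy make up the other +4.0 kcal/mol of the correction.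

Class aside, over 22,021 computed steps in which two molecules become one, none larger than 28 non-hydrogen atoms, the correction has a median of +18.1 kcal/mol, and four in five lie between +16.1 kcal/mol and +19.7 kcal/mol; for a similar step of a class not counted here: add 18.1 kcal/mol to its electronic reaction energy; margin 2.0 kcal/mol. That count is mostly of cycloadditions, though, and a whole class of any kind can lie outside its margin, often at about 15 kcal/mol.

Narrowed to this class (4,078 counted steps) the median correction is +18.9 kcal/mol and four in five fall between +17.3 kcal/mol and +19.7 kcal/mol; this step lies over that range.

On a further step of the class the estimate of the reaction energy in free energy is its electronic reaction energy plus 18.9 kcal/mol, give or take 1.6 kcal/mol, as far as that range reaches from the median; the margins told here describe the correction's spread, not the reaction energy's accuracy.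

This step by the coarser rule: -30.2 kcal/mol, against -28.4 kcal/mol from the calculation, a gap of 1.8 kcal/mol, inside that rule's margin of 2.0 kcal/mol.

With the class's median instead, -48.3 kcal/mol plus 18.9 kcal/mol makes -29.4 kcal/mol, 1.0 kcal/mol away from the computed -28.4 kcal/mol, inside the class's margin of 1.6 kcal/mol; here the class's rule comes nearer; a step beyond the end of the class's range that lies nearer the median can still lie inside the class's margin, which is that range's longer side.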